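In the step `C=[C:8]=[O:3].C[C:2](Cl)=[C:6]=O>>C=[C:8]1[O:3][C:6](=O)[C@:2]1(C)Cl`, which bonds change between which atoms, how far is the barrier of this step corrected, and what margin belongs to a further reaction of its class?

In `C=[C:8]=[O:3]`, the unsubstituted ketene, C8 carries a methylene group through one double bond and O3 through another, and nothing else sits on it. O3 is the terminal oxygen of this molecule and has no other neighbour. In `C[C:2](Cl)=[C:6]=O`, the substituted ketene, C2 carries a methyl group and a chlorine atom and is doubly bonded to C6. C6 has a double bond to C2 and a double bond to an unlabelled oxygen atom, and no further substituent. As drawn, from left to right, this step is a [2+2] cycloaddition of two ketenes to a 4-alkylidene beta-lactone (the diketene type).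

The unsubstituted ketene takes part through its C8-O3 double bond, and the methylene double bond at C8 stands unchanged on both sides of the arrow. The substituted ketene takes part through its C2-C6 double bond, and the double bond from C6 to the unlabelled oxygen likewise stands on both sides. Two bonds form between the molecules. C2-C8 joins the carbon bearing methyl and chlorine to the inner carbon of the unsubstituted ketene, and C6-O3 joins the inner carbon of the substituted ketene to the oxygen of the unsubstituted one. C8-O3 drops to a single bond, and C2-C6 drops to a single bond. No bond breaks outright, and every atom of both molecules stays in the product.

The product has a new four-membered ring of C2, C8, O3 and C6. C8 now bears the exocyclic methylene group, C6 is a lactone carbonyl carbon, and C2 is a quaternary carbon, drawn with a defined configuration.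

In this class two molecules meet at the saddle point; level, geometries and harmonic frequencies: B3LYP-D3(BJ)/def2-SVP, gas phase; both barriers count from the separated molecules. The energy that vibrations keep at absolute zero, the zero-point energy, differs between starting point and saddle point: that difference is added. 16.8 kcal/mol in electronic energy, 18.4 kcal/mol with zero-point energy: a correction of +1.6 kcal/mol. In the 272 reactions counted for this class the median correction is +1.3 kcal/mol, four in five from +0.8 kcal/mol to +1.9 kcal/mol. Adding 1.3 kcal/mol to the electronic barrier of each of these reactions gave the one with zero-point energy to within 0.6 kcal/mol in at least four cases in five: the margin to keep. This reaction's own sum, 18.1 kcal/mol, misses the computed 18.4 kcal/mol by 0.3 kcal/mol: inside the margin.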